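`C[C:2]#[N+:6][S-:5].CS[CH:9]=[CH2:7]>>CS[C@H:9]1[C:2](C)=[N:6][S:5][CH2:7]1`

`[CH:2]#[N+:6][S-:5].CS[CH:9]=[CH2:7]>>CS[C@H:9]1[CH:2]=[N:6][S:5][CH2:7]1`

The two reactions drawn here belong to one class: read from left to right, each is a 1,3-dipolar cycloaddition of a nitrile sulfide to an alkene.

What stays the same in both reactions is the alkene, methyl vinyl sulfide, and the reacting chain of its partner. The alkene carries its sulfur group on C9, and C7 is the bare methylene end. The partner is a nitrile sulfide, a chain of C2, N6 and S5, drawn with a triple bond between C2 and N6, a plus charge on N6 and a minus charge on S5. In both the methyl member and the hydrogen member, C2-C9 forms and S5-C7 forms. C2-N6 drops to a double bond, C9-C7 drops to a single bond, and nothing breaks. The one change is the group on C2: a methyl group in the methyl member, a hydrogen in the hydrogen member. It sits directly on an atom that gains a bond. Each product is a neutral five-membered ring of C2, N6, S5, C7 and C9, with the sulfur group on C9.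

Two barriers that lie 1.0 kcal/mol or less apart count as too close to call; each structure is the one optimised in the gas phase, and the solvent model is laid on it by a single point; the two barriers have one kind of zero: the separated molecules; the kind of energy and the level stay the same throughout: electronic energy, at B3LYP-D3(BJ)/def2-SVP.

In the gas phase the calculation gives 5.8 kcal/mol for the methyl member and 5.9 kcal/mol for the hydrogen member: the two lie 0.1 kcal/mol apart, too close to call.

In a conductor-like polarizable continuum model of acetonitrile one finds a barrier of 10.4 kcal/mol for the methyl member and of 9.1 kcal/mol for the hydrogen member; between the two lies a gap of 1.3 kcal/mol, the hydrogen member being the lower.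

The change from the gas phase to the conductor-like model of acetonitrile moves the methyl member's barrier by +4.6 kcal/mol and the hydrogen member's by +3.2 kcal/mol; the hydrogen member's barrier less the methyl member's makes a gap of +0.1 kcal/mol before the change and of -1.3 kcal/mol after, a move of 1.4 kcal/mol.

Among 522 counted pairs that 364 reactions of the class form, a gap moves by 0.6 kcal/mol in the median where a barrier moves by 2.9 kcal/mol (sizes alone), and by 1.2 kcal/mol or less in eight pairs of ten; among the 284 pairs with a called gap in the gas phase the order is the same in the conductor-like model of acetonitrile for 235, the other way round for 1 and too close to call for 48; the count holds this pair too.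

With a further pair of the class in view, the gap in the gas phase stands for the gap in the conductor-like model of acetonitrile, give or take 1.2 kcal/mol in eight cases of ten; a single barrier is another matter: its median move, 2.9 kcal/mol, is at least twice the gap's, 0.6 kcal/mol; the 1.2 kcal/mol comes from the spread of the gaps' moves and holds nothing of the error of the continuum model.

The gap of this pair moves by 1.4 kcal/mol, which lies beyond the 1.2 kcal/mol of eight in ten; in the gas phase the two are too close to call; in the conductor-like model of acetonitrile the hydrogen member has the lower barrier.

How often such an estimate holds was counted on some computed cases of the class; for further cases it may hold less often.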